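Note to self, read the drawn structures carefully: `COC(=O)C1=CO[C@@H](O[C@@H]2O[C@H](CO)[C@@H](O)[C@H](O)[C@H]2O)[C@@H]2C(C)=C[C@@H]([OH:5])[C@]12O.Cn1cc[n+:8]([C:6](C)=O)c1.CC(=O)[O-:9]>>COC(=O)C1=CO[C@@H](O[C@@H]2O[C@H](CO)[C@@H](O)[C@H](O)[C@H]2O)[C@@H]2C(C)=C[C@@H]([O:5][C:6](C)=O)[C@]12O.CC(=O)[OH:9].Cn1cc[n:8]c1`. O5 is a hydroxyl oxygen and H5 is its hydrogen. The carbon bearing O5 sits between an alkene carbon and a ring carbon that has a hydroxyl group of its own. That carbocycle is a five-membered ring with one double bond and a methyl group on the alkene. It is fused to a six-membered ring that holds one oxygen, a double bond carrying a methyl ester, and a sugar ring attached through an oxygen. C6 is the carbonyl carbon of the acetyl group, bonded to N8 of the imidazolium ring. N8 carries the formal positive charge as drawn, and the other ring nitrogen bears a methyl group. O9 is an oxygen of the acetate and carries the formal negative charge.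

As drawn, the step is an acyl transfer from an acyl imidazolium ion to an alcohol, with a carboxylate taking the proton. O5-C6 forms and H5-O9 forms, while C6-N8 breaks and O5-H5 breaks. On the product side O5 carries the acetyl group as an ester, the acetate has become acetic acid, and the methylimidazole is neutral.

How high should the barrier be, and where should the proton sit at the saddle point? The forecaster saw the structures, the bonds that change, the method and what was asked, but no number. The forecaster expected the reactants in the gas phase to be a tightly bound ion pair. The forecaster reasoned that part of that stabilisation would be lost as the charges reorganise, so some barrier should remain. The forecaster expected the very reactive acyl donor and the strong basicity of acetate in the gas phase to keep the barrier in check. The forecaster thought the neighbouring hydroxyl groups might hold the acetate in a network that would have to be partly distorted. The forecaster reasoned that O5 would gain nucleophilicity only as it lost H5, so the proton should have moved toward acetate at the transition state. The forecaster reasoned that an alcohol would be unwilling to give up its proton fully unless the carbon-oxygen bond were forming, so the transfer should be late and incomplete. The forecaster pictured H5 slightly closer to O9 than to O5.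

Now the calculated geometry. Take the bonds that break: the optimised reactant structure has C6-N8 measuring 1.44 Å at the path's reactant end and an O5-H5 distance of 1.01 Å in the path's first minimum. The saddle point shows O5-C6 measuring 1.93 Å and H5-O9 at 1.07 Å and C6-N8 at 1.50 Å and O5-H5 at 1.41 Å. The guess of 1.15 Å for H5-O9 ended up 0.08 Å too long. The guess of 1.28 Å for O5-H5 turned out 0.13 Å too short.

The same structure can be read in bond orders too. GFN2-xTB yielded the bond orders, of Wiberg's kind. The heavy atoms come with an O5-C6 bond order of 0.36 in the transition state and a C6-N8 bond order of 0.84. The proton comes with an O5-H5 bond order of 0.20 and an H5-O9 bond order of 0.63.

Now the height of the step. The origin of both geometries and energies is a neural network potential, OrbMol v2. The potential imitates ωB97M-V/def2-TZVPD. A small network taught on similar steps at the potential's target DFT level corrected the electronic energies. Energies are gas-phase electronic energy, counted from the minimum on the reactant side; at the start of the path the molecules lie together as one complex. For this step the calculation shows an activation barrier of 11.4 kcal/mol. The blind forecast of 12.0 kcal/mol for the barrier ended up 0.6 kcal/mol too high. The overall balance is a reaction energy of -6.3 kcal/mol from start to end of the path, with the products together as one complex. One conformer and arrangement of the partners was followed, and a lower one is not ruled out. The electronic energies include no zero-point energy, and a hydrogen moves in this step. Not drawn is a hydrogen bond at the end, from a hydroxyl hydrogen that stays on its atom to a carbonyl oxygen (two bonds from O9). The path ends with the imidazole off the carbon, and a shallow adduct in between cannot be ruled out at the reference level.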